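Student: Which bonds change in `COC(=O)[C:1]#[N+:6][N-:2]C.N#C/[CH:3]=[CH:5]\C#N>>COC(=O)[C:1]1=[N:6][N:2](C)[C@@H:5](C#N)[C@H:3]1C#N`, and how does this step stand within its class?

Tutor: Two bonds have to be made, C1-C3 and N2-C5, and neither exists on the left side of the arrow. As drawn, from left to right, this step is a 1,3-dipolar cycloaddition of a nitrile imine to an alkene. Take the left side one molecule at a time. In the nitrile imine, C1 carries the methyl ester group and is joined by a triple bond to N6, which bears a positive formal charge. N6 is joined to N2, which bears a negative formal charge and a methyl group. In the alkene, C3 and C5 are joined by a double bond, and each of these carbons carries one hydrogen and one cyano group, with the two cyano groups drawn cis. The right side is one neutral molecule with a five-membered ring made of C1, N6, N2, C5 and C3. C3-C5 drops to a single bond. C1-N6, drawn triple on the left, is drawn double on the right. No bond breaks outright in the drawing. N2 is now bonded to C5 and carries no formal charge, and C3 and C5 are each drawn as stereocentres.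

The two levels differ in how the energy is computed, not in the structures: the geometries are those of B3LYP-D3(BJ)/def2-SVP; the comparison is of electronic energies in the gas phase; a reaction energy is the difference between the separate, relaxed molecules of the two sides. This step's reaction energy is -59.3 kcal/mol at B3LYP-D3(BJ)/def2-SVP and -52.0 kcal/mol at B3LYP-D3(BJ)/def2-TZVP: a shift of +7.3 kcal/mol. Among the 323 steps counted for this class, the shift has a median of +6.8 kcal/mol, eight of ten from +5.8 kcal/mol to +9.1 kcal/mol; this step is among those counted and lies inside that span. With a further step of this class in hand, its reaction energy at B3LYP-D3(BJ)/def2-SVP plus 6.8 kcal/mol stands for the one at B3LYP-D3(BJ)/def2-TZVP, with a margin of 2.3 kcal/mol (how far that span reaches from its median); what the margin covers is the shift's spread among the counted steps, not the error of either level. Applied to this step, the rule turns -59.3 kcal/mol into -52.5 kcal/mol (plus 6.8 kcal/mol), against -52.0 kcal/mol at B3LYP-D3(BJ)/def2-TZVP, 0.5 kcal/mol away, inside the margin. B3LYP-D3(BJ)/def2-TZVP puts this step's reaction energy too high: on the same geometries ωB97M-V/def2-TZVP gives -65.8 kcal/mol.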